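`C[C:9](C)=[S+:1][O-:5].CC(C)OC[C:3]#[CH:6]`

Let us draw the ring first: five atoms, and the bonds change inside it. Three of them come from `C[C:9](C)=[S+:1][O-:5]`, namely C9, S1 and O5; the other two are C3 and C6 of `CC(C)OC[C:3]#[CH:6]`. C9 carries two methyl groups and is drawn doubly bonded to S1, which bears the formal positive charge, while O5 bears the formal negative charge. C3 and C6 share the triple bond: C3 holds the methylene group with the isopropyl ether oxygen behind it, and C6 holds a hydrogen.

The two outer atoms of the three-atom unit, C9 and O5, have to meet the two carbons of the triple bond, and we see two ways to pair them. One pairing gives the substituted carbon at oxygen path: `C[C:9](C)=[S+:1][O-:5].CC(C)OC[C:3]#[CH:6]>>CC(C)OC[C:3]1=[CH:6][C:9](C)(C)[S:1][O:5]1`. Here C9-C6 forms and O5-C3 forms, and the substituted carbon C3 ends up bonded to O5. The other pairing gives the substituted carbon at carbon path: `C[C:9](C)=[S+:1][O-:5].CC(C)OC[C:3]#[CH:6]>>CC(C)OC[C:3]1=[CH:6][O:5][S:1][C:9]1(C)C`. Here C9-C3 forms and O5-C6 forms, and C3 ends up bonded to C9. On both paths C9-S1 drops to a single bond, and the triple bond between C3 and C6 ends as a double bond in the product ring.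

Three things are open for us. How far have the new bonds come at each transition state? How high is each barrier? And how is the charge spread over the ring atoms at those two transition states?

Before we read any distance, the charges are IAO charges and the bond orders are of Wiberg's kind, in the IAO basis, at B3LYP-D3(BJ)/def2-SVP. We take the substituted carbon at oxygen path and find that its saddle point has C9-C6 at 2.16 Å and O5-C3 at 2.23 Å at the transition state of the substituted carbon at oxygen path. Now we go to the substituted carbon at carbon path, whose optimised structure has C9-C3 at 2.31 Å and O5-C6 at 2.06 Å at the transition state of the substituted carbon at carbon path. How do the two new bonds stand against each other on this path? At the transition state of the substituted carbon at carbon path, C9-C3 and O5-C6 are about equally far along. And where do these two saddle points stand on the way from reactants to product? The transition state is early in both paths.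

Now we turn to the heights. The level is ωB97M-V/def2-TZVP//B3LYP-D3(BJ)/def2-SVP in the gas phase, the energies are given in electronic energy and a barrier is counted from the separated molecules, unless something else is named. Setting the two paths side by side, going from the substituted carbon at carbon path to the substituted carbon at oxygen path lowers the barrier in electronic energy above the separated molecules at ωB97M-V/def2-TZVP//B3LYP-D3(BJ)/def2-SVP in the gas phase by 2.4 kcal/mol, from 24.0 kcal/mol to 21.6 kcal/mol. The substituted carbon at oxygen path is favoured over the substituted carbon at carbon path, of the paths computed. We also look at the other end of each path, the two product rings. The reaction energy in electronic energy between the separate, relaxed molecules of the two sides at ωB97M-V/def2-TZVP//B3LYP-D3(BJ)/def2-SVP in the gas phase on the substituted carbon at carbon path, -49.3 kcal/mol, is higher than that on the substituted carbon at oxygen path, -50.4 kcal/mol. The barriers come in a second set too: the barrier in electronic energy above the separated molecules at B3LYP-D3(BJ)/def2-SVP in the gas phase on the substituted carbon at oxygen path, 11.9 kcal/mol, is lower than that on the substituted carbon at carbon path, 14.1 kcal/mol.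

Now we put the two transition states next to each other, atom by atom. At C9, the charge on C9 at the transition state of the substituted carbon at carbon path, -0.10 e, and that at the transition state of the substituted carbon at oxygen path, -0.08 e, are about the same. At the two carbons of the former triple bond, we read C6 with a charge of -0.26 e at the transition state of the substituted carbon at oxygen path and C3 with a charge of 0.04 e. The other path has C3 with a charge of -0.12 e at the transition state of the substituted carbon at carbon path and C6 with a charge of -0.13 e. Then comes O5, the atom with the formal negative charge in the drawing: the charge on O5 at the transition state of the substituted carbon at oxygen path, -0.73 e, is more negative than that at the transition state of the substituted carbon at carbon path, -0.69 e. Does the barrier go with the charge on O5 at the transition state in this pair?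

In this pair the lower barrier in electronic energy above the separated molecules at ωB97M-V/def2-TZVP//B3LYP-D3(BJ)/def2-SVP in the gas phase goes with the more negative charge on O5 at the transition state.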